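`C/[N:7]=[CH:6]/[C:5](OC(F)(F)F)=[CH:1]\[O:3][SiH:4](C)C`

Notes to self: one saddle point, several numbers called "the barrier", and each of them correct.

Start with the atoms. Si4 carries one hydrogen and two methyl groups, and it is bonded to O3. O3 is attached to C1, a carbon with one hydrogen and a double bond to C5. C5 carries the trifluoromethoxy group and is joined to C6, which has one hydrogen and a double bond to N7. N7 carries a methyl group. So O3 and N7 stand at the two ends of a chain of five atoms: O3, C1, C5, C6, N7.

The reaction as drawn: `C/[N:7]=[CH:6]/[C:5](OC(F)(F)F)=[CH:1]\[O:3][SiH:4](C)C>>C[N:7](/[CH:6]=[C:5](/OC(F)(F)F)[CH:1]=[O:3])[SiH:4](C)C`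

The step drawn here, read from left to right, is a 1,5-shift of a silyl group from oxygen to nitrogen.

Now the bookkeeping along the chain. N7-Si4 forms and O3-Si4 breaks. C1-O3 rises to a double bond, C5-C1 drops to a single bond, C6-C5 rises to a double bond, and N7-C6 drops to a single bond. The methyl group stays on N7 and the trifluoromethoxy group stays on C5.

Open questions for this step. How high is the barrier? From which point is it counted? What do other levels make of the same structures? And where does the step end up?

For these notes, barriers are counted from the reactant at its lowest located minimum; unless something else is named they are given in electronic energy, in the gas phase, at ωB97M-V/def2-TZVP//B3LYP-D3(BJ)/def2-SVP. The step has to cross a barrier of 5.6 kcal/mol in electronic energy above the reactant at its lowest located minimum at ωB97M-V/def2-TZVP//B3LYP-D3(BJ)/def2-SVP in the gas phase.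

Now the starting point. One molecule goes in and one comes out. The reactant at its lowest located minimum is one place to start the count, and the minimum at the reactant end of the path is another. From that second place, the calculation has a barrier of 5.6 kcal/mol in electronic energy above the minimum at the reactant end of the path at ωB97M-V/def2-TZVP//B3LYP-D3(BJ)/def2-SVP in the gas phase.

Next, the level of theory. What do the other levels give for this saddle point?

Keeping the structures of the saddle point and of the minima on both sides as B3LYP-D3(BJ)/def2-SVP gave them, the barrier in electronic energy above the reactant at its lowest located minimum in the gas phase is 5.4 kcal/mol at B3LYP-D3(BJ)/def2-SVP, 6.6 kcal/mol at B3LYP-D3(BJ)/def2-TZVP, 5.2 kcal/mol at ωB97X-D/def2-SVP, 6.5 kcal/mol at ωB97X-D/def2-TZVP and 5.6 kcal/mol at ωB97M-V/def2-TZVP.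

The shifts against the geometry's own level come next, one at a time. Take the basis set first: in electronic energy in the gas phase, the change from B3LYP-D3(BJ)/def2-SVP to B3LYP-D3(BJ)/def2-TZVP//B3LYP-D3(BJ)/def2-SVP raises the barrier, counted from the reactant at its lowest located minimum, by 1.2 kcal/mol. Now the other functional on the basis set of the geometry: in electronic energy in the gas phase, the change from B3LYP-D3(BJ)/def2-SVP to ωB97X-D/def2-SVP//B3LYP-D3(BJ)/def2-SVP moves the barrier, counted from the reactant at its lowest located minimum, by 0.2 kcal/mol, which counts as about the same. With that functional on the other basis set, in electronic energy in the gas phase, the change from B3LYP-D3(BJ)/def2-SVP to ωB97X-D/def2-TZVP//B3LYP-D3(BJ)/def2-SVP raises the barrier, counted from the reactant at its lowest located minimum, by 1.1 kcal/mol.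

Last question: where does the step lead?

The step has a reaction energy of -1.4 kcal/mol in electronic energy between the minima at the two ends of the path at B3LYP-D3(BJ)/def2-SVP in the gas phase. It also has a reaction energy of 0.6 kcal/mol in electronic energy between the minima at the two ends of the path at ωB97M-V/def2-TZVP//B3LYP-D3(BJ)/def2-SVP in the gas phase.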